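The groups at the reacting atoms can be read off the reaction as drawn, `O=c1o[cH:5][cH:3][cH:1][cH:6]1.C[C:8](C)=[CH:4]C=O>>C[C:8]1(C)[C@H:6]2C(=O)O[C@H:5]([CH:3]=[CH:1]2)[C@@H:4]1C=O`. As drawn, from left to right, this step is a Diels-Alder reaction of a 2-pyrone with an alkene. In the pyrone, a six-membered ring, C5 carries a hydrogen and is bonded to the ring oxygen, and C6 carries a hydrogen and is bonded to the lactone carbonyl carbon; C3 and C1 lie between them, each with a hydrogen. In the alkene, an unsaturated aldehyde, C8 bears two methyl groups, and C4 bears a hydrogen and the formyl group. Two bonds form: C6-C8 joins the ring carbon next to the carbonyl carbon to the carbon with the two methyl groups, and C5-C4 joins the ring carbon next to the oxygen to the carbon with the formyl group. C8-C4 drops to a single bond, as do C6-C1 and C3-C5, and C1-C3 rises to a double bond. The product has a new six-membered carbocycle, made up of C6, C8, C4, C5, C3 and C1, and the lactone link spans C6 and C5 as a bridge; C8 is now a quaternary carbon, and C4, C5 and C6 are stereocentres. On geometries from B3LYP-D3(BJ)/def2-SVP throughout: electronic energies in the gas phase, with barriers from the separated molecules. +3.5 kcal/mol: by so much this step's barrier moves from B3LYP-D3(BJ)/def2-SVP, 16.5 kcal/mol, to ωB97M-V/def2-TZVP, 20.0 kcal/mol. Eight of ten of the 180 steps of its class computed alike show a move between +3.9 kcal/mol and +6.2 kcal/mol, with a median of +4.7 kcal/mol: this step lies under the lower end of that span. To estimate the barrier at ωB97M-V/def2-TZVP of a next step computed alike, take its barrier at B3LYP-D3(BJ)/def2-SVP, add the median of the class and keep 1.5 kcal/mol as allowance; eight of ten or more of the counted steps lay inside. Left as it stands, this step's 16.5 kcal/mol at B3LYP-D3(BJ)/def2-SVP lies 3.5 kcal/mol from its barrier at ωB97M-V/def2-TZVP; adding the median gives 21.2 kcal/mol and leaves 1.2 kcal/mol: within the allowance; the allowance is the longer of the span's two sides from the median, so a step beyond the end nearer the median can still lie within the allowance. This step is not among the 180 steps counted.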